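The fluoro member: `F[C@@H:5]1[CH:6]=[CH:1][S:7]1>>F/[CH:5]=[CH:6]/[CH:1]=[S:7]`

The 4-fluorophenyl member: `Fc1ccc([C@H:5]2[CH:6]=[CH:1][S:7]2)cc1>>Fc1ccc(/[CH:5]=[CH:6]/[CH:1]=[S:7])cc1`

One class holds both reactions shown: taken from left to right as drawn, either one is a four-electron ring opening of a 2H-thiete.

Same in both: the atoms C1, C6, C5 and S7, and the bond changes among them. On the left-hand side of the fluoro member and of the 4-fluorophenyl member, these four atoms make up a four-membered ring. Sulfur S7 is bonded to C1 and to C5, and C1 and C6 share the ring's double bond. C5 is the saturated ring carbon, carrying one hydrogen and the group that varies. On the right-hand side the ring is gone, and the same atoms form an open chain in the sequence C5, C6, C1, S7, with sulfur at one terminus and C5 at the other. The S7-C5 bond breaks. S7-C1 rises to a double bond, C6-C5 rises to a double bond, and C1-C6 drops to a single bond. The one group changed from member to member sits on C5, an atom whose bonds change, on both sides of the arrow. In the fluoro member that group is a fluorine atom bonded directly to C5. In the 4-fluorophenyl member C5 is bonded to a carbon of a phenyl ring, and the fluorine sits further off, on the para carbon of that ring.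

Lower means further towards the negative; at 1.0 kcal/mol or less apart, two reaction energies are too close to call; what is compared throughout is the electronic reaction energy in the gas phase; both reaction energies are defined alike: the difference between the reactant and the product, each at its lowest located minimum, with the left-hand side subtracted; the same structures, those optimised at B3LYP-D3(BJ)/def2-SVP, are used at both levels.

At B3LYP-D3(BJ)/def2-SVP the reaction energy of the fluoro member is -13.1 kcal/mol and that of the 4-fluorophenyl member -14.7 kcal/mol; the 4-fluorophenyl member's reaction energy is the lower of the two, by 1.6 kcal/mol.

At ωB97M-V/def2-TZVP the fluoro member shows a reaction energy of -6.1 kcal/mol, the 4-fluorophenyl member one of -7.1 kcal/mol; the two differ by 1.0 kcal/mol: too close to call.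

The 4-fluorophenyl member's reaction energy less the fluoro member's equals the energy of an exchange on paper, in which the 4-fluorophenyl member's reaction runs forwards and the fluoro member's backwards.

As the level changes, the fluoro member's reaction energy shifts by +7.0 kcal/mol, the 4-fluorophenyl member's by +7.6 kcal/mol; that takes the difference from -1.6 kcal/mol to -1.0 kcal/mol: a change of 0.6 kcal/mol.

In this class, where 54 pairs of 45 reactions are counted, the median sizes are 6.2 kcal/mol for the shift of a reaction energy and 1.0 kcal/mol for the change of a difference; in eight pairs out of ten the change stays at 1.8 kcal/mol or less; ranking is possible at B3LYP-D3(BJ)/def2-SVP for 40 pairs: at ωB97M-V/def2-TZVP the ranking comes out the same in 35, opposite in none, too close to call in 5; this pair is part of that count.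

On a further pair from this class, take the difference at ωB97M-V/def2-TZVP to be its value at B3LYP-D3(BJ)/def2-SVP: within 1.8 kcal/mol of that value eight times out of ten; in 35 of the 40 ranked pairs the lower member stays the same; single reaction energies are shifted at least twice as much, 6.2 kcal/mol against 1.0 kcal/mol in the median; agreement between the two settings is counted; the accuracy of either level is a separate matter.

In this pair the difference changes by 0.6 kcal/mol, within the rule's 1.8 kcal/mol; the 4-fluorophenyl member lies lower at B3LYP-D3(BJ)/def2-SVP, while at ωB97M-V/def2-TZVP no lower member can be named.

How often such an estimate holds was counted on some computed cases of the class; for further cases it may hold less often.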